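`c1ccc([C:5]2=[N:3][C@H:4](c3ccoc3)[CH2:9]2)cc1`

We start at the board with C9-C4, the one bond that has to break, and we write the step out in full: `c1ccc([C:5]2=[N:3][C@H:4](c3ccoc3)[CH2:9]2)cc1>>c1ccc([C:5](/[N:3]=[CH:4]\c2ccoc2)=[CH2:9])cc1`. On the left stands a four-membered ring of C5, N3, C4 and C9. C5 carries the phenyl ring and is doubly bonded to N3. C4 carries the furan ring and one hydrogen, and it is a stereocentre as drawn. C9 is a ring methylene, bonded to both C4 and C5. On the right the ring is open and the atoms form a chain: C9, C5, N3, C4. N3 has the same two neighbours on both sides, C5 and C4. No pair of atoms that was apart on the left becomes bonded on the right.

Now the other bonds in the drawing. C5-N3 drops to a single bond. N3-C4 rises to a double bond. C9-C5 rises to a double bond. C9 is now a methylene end on C5, and C4 is no longer a stereocentre: it holds the furan ring and one hydrogen and is doubly bonded to N3. The phenyl and furan rings are drawn alike on both sides. As drawn, from left to right, this step is a four-electron ring opening of a 1-azetine.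

Two conventions come next, and we keep them in view for the whole path. Bond orders are Wiberg bond orders in the IAO basis. Barriers are counted from the minimum at the reactant end of the path; unless something else is named they are given in electronic energy, in the gas phase, at B3LYP-D3(BJ)/def2-SVP.

We begin with C9-C4 in the ring. At 1% of the stretch of the path in which the bonds change the electronic energy at B3LYP-D3(BJ)/def2-SVP in the gas phase is 11.7 kcal/mol above the minimum at the reactant end of the path, with C9-C4 at 1.73 Å (bond order 0.92).

How high is the barrier for breaking C9-C4? The calculation gives a barrier of 34.3 kcal/mol in electronic energy above the minimum at the reactant end of the path at B3LYP-D3(BJ)/def2-SVP in the gas phase. Beside it stands a barrier of 39.1 kcal/mol in electronic energy above the minimum at the reactant end of the path at ωB97M-V/def2-TZVP//B3LYP-D3(BJ)/def2-SVP in the gas phase.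

Where does the transition state lie? The transition state lies at 41% of the stretch of the path in which the bonds change. Judged by how far the bond changes have come, the transition state is central.

And at which point is C9-C4 half changed? C9-C4 is half changed at 43% of the stretch of the path in which the bonds change. The path has a single stage.

We go back to C9-C4 beyond the transition state. At 77% of the stretch of the path in which the bonds change the electronic energy at B3LYP-D3(BJ)/def2-SVP in the gas phase is 18.3 kcal/mol above the minimum at the reactant end of the path, with C9-C4 at 2.48 Å (bond order 0.13). The point at 77% of that stretch is not the path's end: its energy stands 23.7 kcal/mol above the minimum at the product end of the path. The step has a -5.4 kcal/mol reaction energy in electronic energy between the minima at the two ends of the path at B3LYP-D3(BJ)/def2-SVP in the gas phase.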